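Student: I have two computed rearrangements; what happens to each barrier on the way from electronic energy to free energy?

Tutor: Let us begin with the two starting molecules as drawn, `C[CH:6]([CH:9]=O)[C:10](N)=[O:5]` and then `C[C:1]1=[CH:4][NH:12][C:14](=O)[CH2:7]1`.

The first reaction starts from the open chain. Its central carbon C6 carries four things: a methyl group, a hydrogen, a formyl group whose carbon is C9, and a primary amide group whose carbonyl carbon is C10 and whose oxygen is O5. The product is `C/[CH:6]=[C:10](\N)[O:5][CH:9]=O`. Read the two drawings against each other. C6-C9 breaks and C9-O5 forms: the formyl group leaves C6 and ends on O5. C6-C10 rises to a double bond, and C10-O5 drops to a single bond. What is there at the end that was not there at the start is a carbon-carbon double bond, with the methyl group on one of its carbons and the amino group and the formate ester oxygen on the other. The amide carbonyl group is gone, while the formyl carbonyl group is still there. At the transition state the reacting atoms C6, C9, O5 and C10 form a ring of four atoms.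

The second reaction starts from the cyclic molecule. It is a five-membered ring made of C1, C4, N12, C14 and C7. C1 carries a methyl group and is joined to C4 by a double bond. N12 carries a hydrogen. C14 is a carbonyl carbon and makes a cyclic amide with N12. C7 is a methylene group, and one of its hydrogens is H7. The product is `C[C@@H:1]1[CH:4]=[NH+:12][C:14]([O-])=[CH:7]1`. C7-H7 breaks and C1-H7 forms: the hydrogen moves from C7 to its ring neighbour C1. C1-C4 drops to a single bond, C4-N12 rises to a double bond, and C14-C7 rises to a double bond. New at the end are a stereocentre at C1, a positive formal charge on N12 and a negative formal charge on the oxygen at C14, which is now drawn with a single bond to its carbon.

Where are the two alike, going by the drawings? Each molecule has a methyl group and an amide unit. In each, something leaves the carbon next to the amide carbonyl carbon, that carbon ends up doubly bonded to the former carbonyl carbon, and the amide oxygen ends up singly bonded. Where do they part? One molecule is a chain and the other a ring. The group that moves is a formyl group in one case and a hydrogen atom in the other. It lands on oxygen in one case and on carbon in the other. One product is drawn free of formal charges, the other with two of them. Sorted by what goes in, what moves and what comes out, one or more of the bonds that form or break in the second reaction end at a hydrogen atom, in the first reaction none does; both start from one molecule and end as one.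

Now the energies, and the conventions come ahead of them. Each barrier is counted from the minimum at the reactant end of the path; all stand at ωB97M-V/def2-TZVP on geometries from B3LYP-D3(BJ)/def2-SVP in the gas phase. Temperature 298.15 K; zero-point and thermal terms from the frequencies at B3LYP-D3(BJ)/def2-SVP. The barrier of the first reaction, kind by kind, in kcal/mol: 53.3 (electronic energy), 51.8 (with zero-point energy), 51.6 (enthalpy), 52.4 (free energy, harmonic, 1 atm), 52.1 (free energy, low modes after Grimme, 1 M). The barrier of the second reaction, kind by kind, in kcal/mol: 54.6 (electronic energy), 52.2 (with zero-point energy), 51.9 (enthalpy), 52.5 (free energy, harmonic, 1 atm), 52.5 (free energy, low modes after Grimme, 1 M).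

Take the kinds of energy in turn. What does zero-point energy do to each barrier? In the calculation, zero-point energy shifts the second reaction's barrier by -2.4 kcal/mol and the first reaction's by -1.5 kcal/mol; 0.9 kcal/mol lies between the two steps, and the lower one is the second reaction's. What comes with the passage from enthalpy to free energy? By the computed frequencies, going from enthalpy to free energy (harmonic, 1 atm) moves the first reaction's barrier by +0.8 kcal/mol and the second's by +0.6 kcal/mol: about the same step in both. And the change of standard state? A move of the standard state from 1 atm to 1 M changes neither free-energy barrier: one species goes in and one saddle point comes out in each reaction.

How do these two zero-point steps stand among many other computed reactions of their own sort? Set against such a collection, the first reaction's zero-point step, -1.5 kcal/mol, lies between the first and the last tenth of the 4,051 computed reactions from one molecule with no hydrogen among the atoms whose bonds form or break: median -1.8 kcal/mol, first and last tenth -3.3 kcal/mol and -0.8 kcal/mol. For the hydrogen shift in the ring, -2.4 kcal/mol is the second reaction's zero-point step; the 2,900 computed reactions from one molecule with a hydrogen among the atoms whose bonds form or break have a median of -3.7 kcal/mol, with the first tenth at -5.5 kcal/mol and the last at -2.6 kcal/mol: it lies above the last.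

What has become of the distance between the two barriers along the way? Across the kinds of energy, counted as the first reaction's barrier less the second's, the gap is -1.3 kcal/mol in electronic energy and -0.4 kcal/mol in free energy (low modes after Grimme, 1 M): it has moved by less than 1.0 kcal/mol. One question is left: which of the two zero-point steps is the lower one, and how often does a pair like this come out that way? For these two, the zero-point step is the lower where a hydrogen is among the atoms whose bonds form or break, as in 81 of 100 pairs of this kind.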